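The methoxycarbonyl member: `COC(=O)c1cccc([C:7]#[N+:6][S-:5])c1.[CH:4]#[CH:9]>>COC(=O)c1cccc(-[c:7]2[n:6][s:5][cH:9][cH:4]2)c1`. The methoxymethyl member: `COCc1cccc([C:7]#[N+:6][S-:5])c1.[CH:4]#[CH:9]>>COCc1cccc(-[c:7]2[n:6][s:5][cH:9][cH:4]2)c1`.

Taken from left to right as drawn, each of the two reactions is a 1,3-dipolar cycloaddition of a nitrile sulfide to an alkyne.

Same in both: the left-hand side holds two molecules. One is the alkyne, with C4 and C9 triple-bonded and one hydrogen on each. The other is a benzene ring carrying the chain C7, N6, S5, drawn with a formal plus on N6 and a formal minus on S5. The right-hand side is a single molecule, with no formal charges. It has a new five-membered ring made of three carbons, one nitrogen and one sulfur. Going round that ring: C7, N6, S5, C9, C4, then back to C7. New on the right-hand side are C7-C4 and S5-C9, the two bonds that form. Gone are the two triple bonds, between C7 and N6 and between C4 and C9; those atom pairs are now neighbours in the ring.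

The one group that changes sits on the benzene ring. In the methoxycarbonyl member the ring carries a carbonyl carbon with a double-bonded oxygen and a methoxy oxygen. In the methoxymethyl member it carries a methylene carbon with a methoxy oxygen. On both sides of each reaction, the group stands meta to the ring carbon bearing C7, with one ring carbon between the two. That puts it further off: neither on an atom whose bonds change nor next to one.

Structures are not part of the comparison: reactants and products are the gas-phase ones in both media; both reaction energies are defined alike: the difference between the separate, relaxed molecules of the two sides, with the left-hand side subtracted; reaction energies are ranked with their signs, the more negative being the lower, and not ranked at 1.0 kcal/mol or less apart; the reaction energies compared are electronic ones, from the single level B3LYP-D3(BJ)/def2-SVP.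

In the gas phase the reaction energy of the methoxycarbonyl member is -83.6 kcal/mol and that of the methoxymethyl member -82.6 kcal/mol: a difference of 1.0 kcal/mol, too close to call.

The reaction energies in a conductor-like polarizable continuum model of acetonitrile are -80.0 kcal/mol (the methoxycarbonyl member) and -78.8 kcal/mol (the methoxymethyl member); the difference comes to 1.2 kcal/mol, and the lower value belongs to the methoxycarbonyl member.

Subtracting the methoxycarbonyl member's reaction energy from the methoxymethyl member's gives the energy of a formal exchange: the methoxymethyl member's reaction forwards, the methoxycarbonyl member's backwards.

Between the gas phase and the conductor-like model of acetonitrile the shifts in reaction energy are +3.6 kcal/mol for the methoxycarbonyl member, +3.8 kcal/mol for the methoxymethyl member; with its sign, the difference is +1.0 kcal/mol before and +1.2 kcal/mol after the change, 0.2 kcal/mol apart.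

The count for this class covers 363 pairs built from 281 reactions: a reaction energy shifts by 3.5 kcal/mol in the median, a difference by 0.4 kcal/mol (sizes only); eight in ten differences change by 1.0 kcal/mol at most; for the 186 pairs that can be ranked in the gas phase, the ranking in the conductor-like model of acetonitrile is the same in 168, reversed in 6 and too close to call in 12; this pair is one of the pairs counted for the class.

Given a further pair from this class, no correction is applied: the difference in the gas phase is taken over in the conductor-like model of acetonitrile, and eight times out of ten that misses by 1.0 kcal/mol or less; the lower member stays the lower in 168 of 186 pairs that can be ranked; a difference changes by 0.4 kcal/mol in the median, a reaction energy on its own shifts by 3.5 kcal/mol: at least twice as much; whether the continuum model is right in itself, these counts do not say.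

This pair's own difference changes by 0.2 kcal/mol between the two settings, within the rule's 1.0 kcal/mol; the call is too close in the gas phase; in the conductor-like model of acetonitrile the lower reaction energy belongs to the methoxycarbonyl member.

How often such an estimate holds was counted on some computed cases of the class; for further cases it may hold less often.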